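Notes to self on what "the barrier" means for one cycloaddition. Start from the drawing, `N#CC[N:7]=[N+:8]=[N-:5].CCO[C:9]#[CH:3]>>CCO[c:9]1[n:5][n:8][n:7](CC#N)[cH:3]1`. The azide `N#CC[N:7]=[N+:8]=[N-:5]` carries a cyanomethyl group on N7, with N8 in the middle and N5 as the free end. The alkyne `[CH:3]#[C:9]OCC` has an ethoxy group on C9, and C3 bears only a hydrogen. N7-C3 forms and N5-C9 forms in the same step. The product `CCOc1cn(CC#N)nn1` is a five-membered ring.

The forecaster reasoned that the ethoxy group would push electron density into the alkyne and make the hydrogen-bearing carbon its nucleophilic end. It reasoned that the cyanomethyl group would pull density out of the azide, so that the pairing should react more easily than a plain alkyl azide with an unactivated alkyne. The forecaster thought the other orientation of the two partners would be the electronically better one, so this orientation should cost somewhat more. For the reaction energy the forecaster argued that two pi bonds would be traded for two sigma bonds and a stabilised triazole ring, and it expected a strong release of energy.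

Convention before any energy: the level is ωB97M-V/def2-TZVP//B3LYP-D3(BJ)/def2-SVP in the gas phase and the energies are given in electronic energy, unless something else is named; a barrier is counted from the separated molecules. For the saddle point the calculation finds a barrier in electronic energy above the separated molecules at ωB97M-V/def2-TZVP//B3LYP-D3(BJ)/def2-SVP in the gas phase that comes to 20.9 kcal/mol. On the height of the climb, the blind forecast of 19.0 kcal/mol for the barrier in electronic energy above the separated molecules at ωB97M-V/def2-TZVP//B3LYP-D3(BJ)/def2-SVP in the gas phase lies 1.9 kcal/mol under the calculated value and counts as a hit. The blind forecast of -61.0 kcal/mol for the reaction energy in electronic energy between the separate, relaxed molecules of the two sides at ωB97M-V/def2-TZVP//B3LYP-D3(BJ)/def2-SVP in the gas phase lies 20.1 kcal/mol over the calculated value.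

Now the same saddle point in other kinds of energy. With the vibrational ground level included, going from electronic energy to electronic energy with zero-point energy at B3LYP-D3(BJ)/def2-SVP in the gas phase moves the barrier, counted from the separated molecules, by 0.6 kcal/mol, which counts as about the same. The enthalpy of activation is the difference in heat content between the saddle point and the starting molecules, thermal terms included. Here going from electronic energy to enthalpy at B3LYP-D3(BJ)/def2-SVP in the gas phase moves the barrier, counted from the separated molecules, by 0.3 kcal/mol, which counts as about the same. The next kind is the free energy: going from electronic energy to free energy (harmonic, 1 atm) at B3LYP-D3(BJ)/def2-SVP in the gas phase raises the barrier, counted from the separated molecules, by 12.7 kcal/mol. With the low modes treated differently, going from electronic energy to free energy (low modes after Grimme, 1 atm) at B3LYP-D3(BJ)/def2-SVP in the gas phase raises the barrier, counted from the separated molecules, by 13.7 kcal/mol. That leaves the standard state, and with the harmonic treatment the step has a barrier in free energy (harmonic, 1 M) above the separated molecules at ωB97M-V/def2-TZVP//B3LYP-D3(BJ)/def2-SVP in the gas phase that comes to 31.7 kcal/mol.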